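`Clc1ccccc1[C:6]([S:2][CH2:9][CH:8]=[CH2:7])=[CH2:3]`

I start with what sits around the reacting atoms. S2 carries two carbons. One is C9, the methylene end of an allyl group. The other is C6, a vinyl carbon that also bears the chlorophenyl ring, with the chlorine on the ring carbon next to the point of attachment. C3 is the methylene end of that vinyl unit. C7 is the far end of the allyl group, and C8 stands between C7 and C9.

Here is the step as drawn: `Clc1ccccc1[C:6]([S:2][CH2:9][CH:8]=[CH2:7])=[CH2:3]>>Clc1ccccc1[C:6](=[S:2])[CH2:3][CH2:7][CH:8]=[CH2:9]`

As drawn, from left to right, this step is a Claisen-type [3,3]-sigmatropic rearrangement of an allyl vinyl or allyl aryl ether, sulfide or amine.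

I read the changes off the two sides. C3-C7 forms and S2-C9 breaks. C6-S2 rises to a double bond and C3-C6 drops to a single bond. C9-C8 rises to a double bond and C8-C7 drops to a single bond.

The saddle point and the minima on both sides were optimised at B3LYP-D3(BJ)/def2-SVP, and every other level is a single point on those structures. At the saddle point the reacting atoms form a ring of six atoms, a chair. How high is the barrier at the geometry's own level? What does each other level give on these structures? How far does each stand from the geometry's own level?

Energies are given in electronic energy at B3LYP-D3(BJ)/def2-SVP in the gas phase and a barrier is counted from the reactant at its lowest located minimum, unless something else is named. On its own optimised structures, the step has a 19.3 kcal/mol barrier at B3LYP-D3(BJ)/def2-SVP in the gas phase, in electronic energy, above the reactant at its lowest located minimum. Next in line, I have an 18.8 kcal/mol barrier at B3LYP/def2-SVP//B3LYP-D3(BJ)/def2-SVP in the gas phase, in electronic energy, above the reactant at its lowest located minimum. With another basis set, I find a 20.5 kcal/mol barrier at B3LYP-D3(BJ)/def2-TZVP//B3LYP-D3(BJ)/def2-SVP in the gas phase, in electronic energy, above the reactant at its lowest located minimum. Taking a second functional on that basis set, I have a 20.4 kcal/mol barrier at PBE0-D3(BJ)/def2-TZVP//B3LYP-D3(BJ)/def2-SVP in the gas phase, in electronic energy, above the reactant at its lowest located minimum. A third functional there gives a 26.1 kcal/mol barrier at ωB97X-D/def2-TZVP//B3LYP-D3(BJ)/def2-SVP in the gas phase, in electronic energy, above the reactant at its lowest located minimum. The remaining level, with its own basis set, gives a 23.0 kcal/mol barrier at M06-2X/6-311+G(d,p)//B3LYP-D3(BJ)/def2-SVP in the gas phase, in electronic energy, above the reactant at its lowest located minimum.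

Now the two ends of the path, in the same order of levels. I begin with a -4.7 kcal/mol reaction energy at B3LYP-D3(BJ)/def2-SVP in the gas phase, in electronic energy, between the reactant and the product, each at its lowest located minimum. Then I have a -6.8 kcal/mol reaction energy at B3LYP/def2-SVP//B3LYP-D3(BJ)/def2-SVP in the gas phase, in electronic energy, between the reactant and the product, each at its lowest located minimum. Next comes a -2.6 kcal/mol reaction energy at B3LYP-D3(BJ)/def2-TZVP//B3LYP-D3(BJ)/def2-SVP in the gas phase, in electronic energy, between the reactant and the product, each at its lowest located minimum. After that stands a -3.4 kcal/mol reaction energy at PBE0-D3(BJ)/def2-TZVP//B3LYP-D3(BJ)/def2-SVP in the gas phase, in electronic energy, between the reactant and the product, each at its lowest located minimum. The next entry is a -3.9 kcal/mol reaction energy at ωB97X-D/def2-TZVP//B3LYP-D3(BJ)/def2-SVP in the gas phase, in electronic energy, between the reactant and the product, each at its lowest located minimum. I close this round with a -3.6 kcal/mol reaction energy at M06-2X/6-311+G(d,p)//B3LYP-D3(BJ)/def2-SVP in the gas phase, in electronic energy, between the reactant and the product, each at its lowest located minimum.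

Now I set each barrier against the geometry's own level. Starting with the first single point, with B3LYP-D3(BJ)/def2-SVP as the reference, B3LYP/def2-SVP//B3LYP-D3(BJ)/def2-SVP moves the barrier, counted from the reactant at its lowest located minimum, by no more than 0.5 kcal/mol, in electronic energy in the gas phase: the two values count as about the same. For the next one, with B3LYP-D3(BJ)/def2-SVP as the reference, B3LYP-D3(BJ)/def2-TZVP//B3LYP-D3(BJ)/def2-SVP gives a barrier, counted from the reactant at its lowest located minimum, that is 1.2 kcal/mol higher, in electronic energy in the gas phase. Then, for the second functional on that basis set, with B3LYP-D3(BJ)/def2-SVP as the reference, PBE0-D3(BJ)/def2-TZVP//B3LYP-D3(BJ)/def2-SVP gives a barrier, counted from the reactant at its lowest located minimum, that is 1.1 kcal/mol higher, in electronic energy in the gas phase. For the third functional there, with B3LYP-D3(BJ)/def2-SVP as the reference, ωB97X-D/def2-TZVP//B3LYP-D3(BJ)/def2-SVP gives a barrier, counted from the reactant at its lowest located minimum, that is 6.8 kcal/mol higher, in electronic energy in the gas phase. Finally, with B3LYP-D3(BJ)/def2-SVP as the reference, M06-2X/6-311+G(d,p)//B3LYP-D3(BJ)/def2-SVP gives a barrier, counted from the reactant at its lowest located minimum, that is 3.7 kcal/mol higher, in electronic energy in the gas phase.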